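`C[SiH:5](C)[CH2:7]/[CH:2]=[CH:4]/c1ccc(Br)cc1>>C[SiH:5](C)[C@@H:4](c1ccc(Br)cc1)[CH:2]=[CH2:7]`

`CC(C)(C)/[CH:4]=[CH:2]/[CH2:7][SiH:5](C)C>>CC(C)(C)[C@H:4]([SiH:5](C)C)[CH:2]=[CH2:7]`

Read from left to right, both reactions drawn here are of one class: each is a 1,3-silyl shift of an allylsilane.

The single change between the two structures is the group on C4: the 4-bromophenyl member has a 4-bromophenyl ring there, with the bromine on the ring carbon opposite the one joined to C4, and the tert-butyl member has a tert-butyl group. Each reactant is an allylsilane. Its silicon, Si5, carries two methyl groups and one hydrogen and is bonded to the methylene carbon C7; C7 is bonded to C2, and C2 is double-bonded to C4. In both reactions Si5-C4 forms and Si5-C7 breaks. C7-C2 rises to a double bond and C2-C4 drops to a single bond. The varied group stands directly on C4, an atom that gains a bond to silicon. Each product keeps the silicon with its two methyl groups and its hydrogen, now on C4. C4 also carries one hydrogen, the varied group and a vinyl group made of C2 and C7, with C7 as the terminal methylene. In both products C4 is a stereocentre, drawn as one configuration.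

Two barriers that lie 1.0 kcal/mol or less apart count as too close to call; the barriers are given in electronic energy, all of them at B3LYP-D3(BJ)/def2-SVP; a barrier means, for both members, the height above the reactant at its lowest located minimum; the geometries come from the gas phase for both media.

For the 4-bromophenyl member the barrier in the gas phase is 47.8 kcal/mol, for the tert-butyl member it is 52.1 kcal/mol; the gap is 4.3 kcal/mol, and the lower barrier is the 4-bromophenyl member's.

The 4-bromophenyl member comes to a barrier of 47.0 kcal/mol in a conductor-like polarizable continuum model of toluene, the tert-butyl member to one of 51.9 kcal/mol; the gap is 4.9 kcal/mol, and the lower barrier is the 4-bromophenyl member's.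

Between the gas phase and the conductor-like model of toluene the two barriers move by -0.8 kcal/mol (the 4-bromophenyl member) and -0.2 kcal/mol (the tert-butyl member): the gap (the tert-butyl member's barrier less the 4-bromophenyl member's) goes from +4.3 kcal/mol to +4.9 kcal/mol and so moves by 0.6 kcal/mol.

For the 257 pairs counted in this class, which 198 reactions make up, the median size of a barrier's move is 0.6 kcal/mol, that of a gap's move 0.2 kcal/mol; 0.5 kcal/mol or less is the move of eight gaps in ten; the order that is called in the gas phase, in 166 pairs, stands in the conductor-like model of toluene in 162, is turned round in none and is too close to call in 4; the count takes in this pair too.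

Should a further pair of this class come up, the gap in the gas phase carries over to the conductor-like model of toluene as it is, within 0.5 kcal/mol in eight cases of ten; the barriers themselves move at least twice as far: 0.6 kcal/mol in the median against 0.2 kcal/mol; these numbers leave aside how near the continuum model comes to the truth.

The gap of this pair moves by 0.6 kcal/mol, which lies beyond the 0.5 kcal/mol that covers eight cases of ten; the pair's order holds: the 4-bromophenyl member has the lower barrier in the gas phase and in the conductor-like model of toluene.

How often such an estimate holds was counted on some computed cases of the class; for further cases it may hold less often.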